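`C/[C:3](c1cccc(C(F)(F)F)c1)=[S+:6]\[O-:8].FC(F)(F)[C:2]#[CH:4]`

Five atoms make up the ring in which the bonds change: C3, S6, O8, C4 and C2. Three of them come from the sulfur-bearing molecule, `C/[C:3](c1cccc(C(F)(F)F)c1)=[S+:6]\[O-:8]`, and two from its partner, `FC(F)(F)[C:2]#[CH:4]`. In the sulfur-bearing molecule C3 is double-bonded to S6, S6 carries a formal positive charge, and O8, bonded to S6 alone, carries a formal negative charge. The atoms C3, S6 and O8 thus form a short chain with a carbon at one end and an oxygen at the other. C3 bears a methyl group and a phenyl ring, and that ring has a trifluoromethyl group in the meta position relative to C3. As drawn, the phenyl ring stands trans to O8 across the double bond, and the methyl group stands cis to it. The partner is a small molecule of three carbons. C2 and C4 are joined by a triple bond; C4 is the end of the chain and bears one hydrogen, and C2 bears a trifluoromethyl group.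

The two molecules join end to end across the triple bond. The new bond C3-C2 forms between the carbon end of the short chain and the substituted carbon of the triple bond. The new bond O8-C4 forms between the oxygen end and the carbon that bears hydrogen. Two bonds form and none breaks. C3-S6 drops to a single bond. C2-C4 drops to a double bond. The product, `C[C@@:3]1(c2cccc(C(F)(F)F)c2)[S:6][O:8][CH:4]=[C:2]1C(F)(F)F`, is a five-membered ring of three carbons, one sulfur and one oxygen, with sulfur and oxygen side by side and no formal charges. C3 is now a stereocentre as drawn: it is bonded to S6 and C2 and keeps its methyl group and its phenyl ring, which stay outside the ring. C4 keeps its hydrogen and is bonded to O8, and C2 keeps its trifluoromethyl group.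

This reaction's class has a card, which rests on 33 reactions of our own computing; each is, as drawn, a 1,3-dipolar cycloaddition of a sulfine (a thiocarbonyl oxide) to an alkyne, and has a path that joins its two ends; all of them are computed here along the path that bonds the substituted carbon of the alkyne to the carbon end of the dipole, and vary in the group trans to the oxygen on the thiocarbonyl S-oxide's methyl-bearing carbon and in the group on the triple bond. Energies are electronic energies at ωB97M-V/def2-TZVP//B3LYP-D3(BJ)/def2-SVP in the gas phase; a barrier counts from the separated molecules. From 17.0 kcal/mol to 23.7 kcal/mol run the middle eight tenths of the card's barriers; the median of all is 19.5 kcal/mol. How far such an estimate carries, the members show: left out in turn and given the median of the others, they are missed by 1.9 kcal/mol on the mean; for 64% of them the estimate lies within two kcal/mol. For this reaction the estimate, the median of the other members, is 19.5 kcal/mol. The barrier from the calculation itself is 17.3 kcal/mol. Among the card's barriers this one lies inside the span that holds eight of ten. The estimate is 2.2 kcal/mol too high; this miss is about as large as the card's mean error, 1.9 kcal/mol. At the saddle point, for C3-C2 the card's middle eight tenths run from 2.32 Å to 2.54 Å, the card's estimate is 2.42 Å, the calculated length 2.39 Å; for O8-C4 the card's middle eight tenths run from 1.90 Å to 2.04 Å, the card's estimate is 1.97 Å, the calculated length 1.99 Å. Judged by how far the bond changes have come, the transition state is early.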